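`C[C@:5]1([CH:4]=O)[CH:3]=[CH:6][CH:1]=[C:7]1c1ccccc1F>>C[C:5]1=[C:7](c2ccccc2F)[CH:1]=[CH:6][C@@H:3]1[CH:4]=O`

`C[C@@:5]1([CH:4]=O)[CH:3]=[CH:6][CH:1]=[C:7]1Cl>>C[C:5]1=[C:7](Cl)[CH:1]=[CH:6][C@H:3]1[CH:4]=O`

One class holds both reactions shown: taken from left to right as drawn, either one is a [1,5]-sigmatropic shift of an acyl group around a cyclopentadiene ring.

The single change between the 2-fluorophenyl member and the chloro member is the group on C7: a 2-fluorophenyl group in the one, a chlorine atom in the other. The left-hand side of each reaction is a five-membered carbon ring with the atoms C5, C3, C6, C1 and C7 in that sequence around it. C5 bears a methyl group and a formyl group whose carbon is C4, and double bonds join C3 to C6 and C1 to C7. The right-hand side is a five-membered ring of the same atoms, with the formyl group on C3, beside a hydrogen, and the methyl group on C5. In both members, C4-C3 forms and C4-C5 breaks. In the ring, C5-C7 rises to a double bond, C6-C1 rises to a double bond, C3-C6 drops to a single bond and C1-C7 drops to a single bond. The changed group stands on C7 on both sides, so it sits on an atom of two ring bonds that change, C5-C7 and C1-C7. It is next to C5, one end of the broken bond C4-C5. C3, the atom that carries the formyl group on the right-hand side, has no bond to C7: C5 stands between them.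

Neither the kind of energy nor the medium changes: each number is an electronic reaction energy in the gas phase; a difference of 1.0 kcal/mol or less is too close to call; above that, the lower reaction energy is the more negative or less positive one; right-hand side less left-hand side, taken between the reactant and the product, each at its lowest located minimum: that is either member's reaction energy; the four numbers rest on the structures optimised at B3LYP-D3(BJ)/def2-SVP.

The 2-fluorophenyl member has a reaction energy of 1.1 kcal/mol at B3LYP-D3(BJ)/def2-SVP, the chloro member one of -1.4 kcal/mol: the chloro member is lower in reaction energy by 2.5 kcal/mol.

At B3LYP-D3(BJ)/def2-TZVP the reaction energy of the 2-fluorophenyl member is 0.1 kcal/mol and that of the chloro member -2.3 kcal/mol; the two differ by 2.4 kcal/mol, with the chloro member the lower.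

The difference, the chloro member's reaction energy less the 2-fluorophenyl member's, is what a formal exchange would cost or give: the chloro member's reaction forwards together with the 2-fluorophenyl member's backwards.

The step from B3LYP-D3(BJ)/def2-SVP to B3LYP-D3(BJ)/def2-TZVP changes the reaction energy of the 2-fluorophenyl member by -1.0 kcal/mol and that of the chloro member by -0.9 kcal/mol; the difference between the two changes by 0.1 kcal/mol, from -2.5 kcal/mol to -2.4 kcal/mol.

From 129 reactions of this class 155 pairs were formed and counted: the median sizes are 0.5 kcal/mol for the shift of a reaction energy and 0.2 kcal/mol for the change of a difference; in eight pairs out of ten the change stays at 0.5 kcal/mol or less; a lower member is named at B3LYP-D3(BJ)/def2-SVP in 78 pairs; at B3LYP-D3(BJ)/def2-TZVP that member stays lower in 73, gives way in none, and the call is too close in 5; this pair is part of that count.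

Given a further pair from this class, take the difference as it stands at B3LYP-D3(BJ)/def2-SVP and use that value at B3LYP-D3(BJ)/def2-TZVP: eight pairs out of ten stay within 0.5 kcal/mol; the lower member stays the lower in 73 of 78 pairs that can be ranked; the 0.2 kcal/mol of a difference compares with 0.5 kcal/mol for a reaction energy on its own: at least double; agreement between the two settings is counted; the accuracy of either level is a separate matter.

The rule, applied to this pair, misses by 0.1 kcal/mol, within the 0.5 kcal/mol allowed; the ranking is the same both times: the chloro member lies lower at B3LYP-D3(BJ)/def2-SVP and at B3LYP-D3(BJ)/def2-TZVP.

How often such an estimate holds was counted on some computed cases of the class; for further cases it may hold less often.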